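`[C-:5]#[O+:6].C=[C:7](N)[N:1](C)C`

C5-C7, N1-C5 and N1-C7 are the bonds to be made and broken in `[C-:5]#[O+:6].C=[C:7](N)[N:1](C)C>>C=[C:7](N)[C:5](=[O:6])[N:1](C)C`. In this step, as in every member of its class, a carbon-carbon bond forms, a carbon-nitrogen bond forms, a carbon-nitrogen bond breaks and a carbon-oxygen triple bond becomes a double bond; the members are steps that start from two molecules, all from a public data set and recomputed here. Membership goes by the changing bonds and by which of them share an atom, not by what else the molecules bear; the largest member has 10 non-hydrogen atoms.

What are the two molecules? One is carbon monoxide, `[C-:5]#[O+:6]`. Its C5 is joined to O6 by a triple bond and bears nothing else; the formal negative charge stands on C5 and the formal positive charge on O6. The other is an alkene, `C=[C:7](N)[N:1](C)C`. Its C7 carries a double bond to a methylene end, an unsubstituted amino group and N1. N1 is the nitrogen of a dimethylamino group and bears two methyl groups besides C7.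

What happens at each reacting atom? C5-C7 forms between the carbon of carbon monoxide and the alkene carbon that bears both nitrogens. N1-C5 forms between that same carbon of carbon monoxide and the dimethylamino nitrogen. N1-C7 breaks, and the alkene carbon loses the dimethylamino group. C5-O6 drops to a double bond, and the two formal charges are gone.

What shape do the reacting atoms take at the saddle point? C5, C7 and N1 form a three-membered ring there, and O6 lies outside it.

What is new in the product, `C=[C:7](N)[C:5](=[O:6])[N:1](C)C`? It is an amide: C5 is now the carbonyl carbon of a dimethylamide group, and C7 bears that group through the new bond C5-C7.

B3LYP-D3(BJ)/def2-SVP for energies, geometries and harmonic frequencies alike, ideal gases at 298.15 K and 1 atm each; in this class two molecules meet at the saddle point, and barriers count from the separated molecules. A free energy of activation holds more than the electronic barrier: the changes in zero-point energy and thermal enthalpy, and the entropy change times minus the temperature. The electronic barrier of this step, 60.7 kcal/mol, becomes 71.1 kcal/mol in free energy: the correction amounts to +10.4 kcal/mol. Two molecules become one unit at the saddle point, so free motion turns into vibration: the entropy term alone comes to +11.3 kcal/mol. 66 steps counted for the class: a median correction of +10.5 kcal/mol, four in five between +9.5 kcal/mol and +11.4 kcal/mol; this step's correction lies inside that range. For a further step of the class: its electronic barrier plus 10.5 kcal/mol, margin 1.0 kcal/mol: enough in at least four of five counted steps. This step's own sum, 71.2 kcal/mol, misses the computed 71.1 kcal/mol by 0.1 kcal/mol: inside the margin. On the same geometries the more reliable ωB97M-V/def2-TZVP gives this step an electronic barrier of 71.6 kcal/mol.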